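In `COC(=O)C[C:2]1=[C:7](c2ccccc2)[O:1][C:4](=[O:3])[C:6]1=[O:5]>>COC(=O)C[C:2]([C:7](c1ccccc1)=[O:1])=[C:6]=[O:5].[C-:4]#[O+:3]` two bonds have to break, O1-C4 and C4-C6, and no bond is drawn between atoms that were apart. The ring of the reactant has five atoms: C2, C7, O1, C4 and C6. C4 carries O3, C6 carries O5, C7 carries the phenyl group, and C2 carries the side chain with the methyl ester group. C4 leaves the ring with O3 as `[C-]#[O+]`. What stays is the open chain `COC(=O)C[C:2](=[C:6]=[O:5])[C:7](=[O:1])c1ccccc1`, in which O1-C7 rises to a double bond, C6-C2 rises to a double bond and C2-C7 drops to a single bond.

The step drawn here, read from left to right, is a loss of carbon monoxide from a furan-2,3-dione to an alpha-oxoketene.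

How high does this step climb, and where do its two sides lie? The saddle point and the minima on both sides were optimised at B3LYP-D3(BJ)/def2-SVP in gas phase. Unless something else is named, an energy here is an electronic energy at B3LYP-D3(BJ)/def2-SVP in the gas phase, and a barrier is counted from the reactant at its lowest located minimum. For the climb from the reactant, the calculation finds a barrier of 35.4 kcal/mol in electronic energy above the reactant at its lowest located minimum at B3LYP-D3(BJ)/def2-SVP in the gas phase. The step as a whole comes to a 24.4 kcal/mol reaction energy in electronic energy between the separate, relaxed molecules of the two sides at B3LYP-D3(BJ)/def2-SVP in the gas phase.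

Every other level here is a single point on those optimised structures. How far do the numbers differ from level to level?

Take B3LYP/6-31G(d) next. Its single point yields a barrier of 36.9 kcal/mol in electronic energy above the reactant at its lowest located minimum at B3LYP/6-31G(d)//B3LYP-D3(BJ)/def2-SVP in the gas phase. For the whole step it yields a 20.1 kcal/mol reaction energy in electronic energy between the separate, relaxed molecules of the two sides at B3LYP/6-31G(d)//B3LYP-D3(BJ)/def2-SVP in the gas phase. Set against B3LYP-D3(BJ)/def2-SVP, B3LYP/6-31G(d)//B3LYP-D3(BJ)/def2-SVP raises the barrier, counted from the reactant at its lowest located minimum, by 1.5 kcal/mol, both in electronic energy in the gas phase.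

What does another functional give, in the shape of PBE0-D3(BJ)/def2-SVP? Here the climb comes out as a barrier of 42.5 kcal/mol in electronic energy above the reactant at its lowest located minimum at PBE0-D3(BJ)/def2-SVP//B3LYP-D3(BJ)/def2-SVP in the gas phase. The whole step stands at a 32.0 kcal/mol reaction energy in electronic energy between the separate, relaxed molecules of the two sides at PBE0-D3(BJ)/def2-SVP//B3LYP-D3(BJ)/def2-SVP in the gas phase. Set against B3LYP-D3(BJ)/def2-SVP, PBE0-D3(BJ)/def2-SVP//B3LYP-D3(BJ)/def2-SVP raises the barrier, counted from the reactant at its lowest located minimum, by 7.0 kcal/mol, both in electronic energy in the gas phase.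

What does a single point at M06-2X/def2-TZVP give on the same geometries? The climb comes out as a barrier of 34.4 kcal/mol in electronic energy above the reactant at its lowest located minimum at M06-2X/def2-TZVP//B3LYP-D3(BJ)/def2-SVP in the gas phase. The whole step stands at a 15.6 kcal/mol reaction energy in electronic energy between the separate, relaxed molecules of the two sides at M06-2X/def2-TZVP//B3LYP-D3(BJ)/def2-SVP in the gas phase.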